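How high is the barrier of this step, `C12(C(=O)NC[C@H]2c2ccc(F)cc2)CC[N:9](CC1)C1(CC)CCCCC1.[CH2:4]([Br:1])C=C>>C=C[CH2:4][N@+:9]1(C2(CC)CCCCC2)CC[C@]2(CC1)C(=O)NC[C@H]2c1ccc(F)cc1.[Br-:1]`, and how long are the two changing bonds at the saddle point?

The forecaster reasoned that two neutral partners must here create a cation and an anion. It reasoned that only the attraction between the ammonium centre and the departing bromide would stabilise that growing charge separation. It expected this to make the barrier high, and it expected the breaking C4-Br1 bond to be strongly stretched at the saddle point. The forecaster expected the allyl group to help slightly, because the vinyl pi system next to C4 should overlap with the p-like orbital there. It judged that the primary carbon C4 would ask for little room. The nucleophile was expected to work strongly the other way. The forecaster pictured the lone pair of N9 as heavily shielded by the fully substituted cyclohexyl carbon with its ethyl group. It expected this to raise the barrier and to keep the new N9-C4 bond a little longer than in an unhindered amine. The forecaster thought that the lactam hydrogen and the fluoroaryl ring would offer little direct help.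

Now look at what is drawn. In the reactants N9 is a neutral ring nitrogen bonded to three carbons, and C4 is the methylene carbon of the allyl bromide, bonded to Br1. In the products N9 carries a formal positive charge and four carbon substituents, and bromide stands apart as an anion. N9-C4 forms and C4-Br1 breaks.

In kind, the step is a halide displacement at carbon by a tertiary amine.

Both energies and geometries were computed with OrbMol v2, a neural network potential.

The measure is gas-phase free energy (1 atm, 298 K, Grimme's treatment of low modes), from the complex of both partners, where nothing else is named.

GFN2-xTB supplied charges and Wiberg bond orders.

Let us take the bond that breaks. The calculation shows C4-Br1 of length 1.96 Å at the path's start, and the saddle point shows C4-Br1 at 2.58 Å in the transition structure. The guess of 2.50 Å for C4-Br1 lay 0.08 Å too short.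

Now the new bond. The product has an N9-C4 length of 1.52 Å at the path's end. The saddle point has N9-C4 measuring 2.11 Å in the transition state. The guess of 2.12 Å for N9-C4 proved 0.01 Å too long.

The same saddle point carries a bond order of 0.30 for N9-C4 and a bond order of 0.46 for C4-Br1.

That leaves the height you asked about. This step carries a 34.2 kcal/mol barrier. The blind forecast of 24.0 kcal/mol for the barrier ended up 10.2 kcal/mol too low. The path began from one initial conformer. The potential imitates ωB97M-V in def2-TZVPD.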